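`COC[N+:1]([B-:6](C)(C)[CH2:3][CH:5]=[CH2:7])=[CH2:8]`

The reaction as drawn puts a methoxymethyl group and a methylene end on N1, and two methyl groups and an allyl group on B6: `COC[N+:1]([B-:6](C)(C)[CH2:3][CH:5]=[CH2:7])=[CH2:8]>>COC[N:1]([B:6](C)C)[CH2:8][CH2:7][CH:5]=[CH2:3]`. The step drawn here, read from left to right, is a transfer of the allyl group from boron to the imine carbon within the adduct of an allylborane with an imine, over a ring of six, giving an aminoborane.

What is the molecule on the left? It is a neutral adduct in which N1 carries a formal plus charge and B6 a formal minus charge, the two atoms being bonded to each other. N1 is double-bonded to C8, the imine carbon. The allyl chain runs from B6 through C3 and C5 to C7, with its double bond between C5 and C7.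

What is the molecule on the right? It has no formal charges. N1 carries the methoxymethyl group, the dimethylboryl group through B6, and a butenyl chain that runs through C8, C7 and C5 to C3, with its double bond between C5 and C3.

Which bonds differ between the two sides? C7-C8 is the new bond, and C7 is the end of the allyl chain that had no bond to B6. C3-B6 is lost. N1-C8 drops to a single bond, C7-C5 drops to a single bond, and C5-C3 rises to a double bond.

Electronic energies in the gas phase are used throughout; reaction energies are differences between the reactant and the product, each at its lowest located minimum; only the level of the energy changes: the geometries are those of B3LYP-D3(BJ)/def2-SVP. From B3LYP-D3(BJ)/def2-SVP to B3LYP-D3(BJ)/def2-TZVP this step's reaction energy goes from -29.6 kcal/mol to -28.6 kcal/mol: a shift of +1.0 kcal/mol. For this class (42 counted steps), shifts run from +0.1 kcal/mol to +1.2 kcal/mol in eight cases of ten, with a median of +0.8 kcal/mol; this step, one of those counted, lies inside that span. Given a further step of the class, the class's rule gives its reaction energy at B3LYP-D3(BJ)/def2-TZVP as the one at B3LYP-D3(BJ)/def2-SVP plus 0.8 kcal/mol, usually to within 0.7 kcal/mol (how far the span above reaches from its median); such a margin covers the move from one level to the other and says nothing of the error left at the second. On this step: -29.6 kcal/mol plus 0.8 kcal/mol gives -28.8 kcal/mol; the value computed at B3LYP-D3(BJ)/def2-TZVP is -28.6 kcal/mol, 0.2 kcal/mol away, inside the margin.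

How often such an estimate holds was counted on some computed cases of the class; for further cases it may hold less often.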